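On the drawing `c1coc([C:2]2=[CH:1]CCC[C@@H:3]2[N:4]=[N+:5]=[N-:9])c1>>c1coc([C:2]2=[CH:3]CCC[C@H:1]2[N:9]=[N+:5]=[N-:4])c1`, the azide group sits on C3, the furan ring sits on its neighbour C2, and C1 carries one hydrogen. As drawn, from left to right, this step is a [3,3]-sigmatropic shift of an allylic azide (Winstein rearrangement). The two sides of this step are mirror images of one molecule, which a drawing without stereo marks does not show: the step is degenerate.

What is the molecule on the left, `[N-:9]=[N+:5]=[N:4][C@H:3]1CCC[CH:1]=[C:2]1c1ccco1`? It is a six-membered carbon ring with one double bond in it, and a furan ring hangs on that ring through the carbon next to the furan oxygen. Which atoms carry the ring double bond here? They are C2 and C1, and three methylene groups link C1 round to C3. Besides the azide group, C3 bears one hydrogen and a ring methylene. The azide chain runs from C3 through N4 and N5 to the end atom N9, which bears the formal negative charge.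

And the molecule on the right, `[N-:4]=[N+:5]=[N:9][C@@H:1]1CCC[CH:3]=[C:2]1c1ccco1`? Its ring double bond joins C2 and C3, and its azide chain runs from C1 through N9 and N5 to the end atom N4, which bears the formal negative charge on this side.

Which bonds are new on the product side? N9-C1 forms, and C3-C2 rises to a double bond. Which are gone? N4-C3 breaks, and C2-C1 drops to a single bond.

A reaction energy is the difference between the reactant and the product, each at its lowest located minimum; both levels are run on one set of geometries, from B3LYP-D3(BJ)/def2-SVP; all energies are electronic energies in the gas phase. This step's reaction energy reads -1.3 kcal/mol at M06-2X/def2-TZVP and -1.4 kcal/mol at ωB97M-V/def2-TZVP, a shift of -0.1 kcal/mol. For this class (108 counted steps), the same change of level shifts the reaction energy by -0.7 kcal/mol in the median, by -1.0 kcal/mol to -0.1 kcal/mol in eight of ten; this step, not one of those counted, lies at the upper end of that span. As to a further step of the class, take 0.7 kcal/mol off its reaction energy at M06-2X/def2-TZVP to estimate the one at ωB97M-V/def2-TZVP, allowing 0.6 kcal/mol, that span's farthest reach from its median; what the margin covers is the shift's spread among the counted steps, not the error of either level. On this step: -1.3 kcal/mol less 0.7 kcal/mol gives -2.0 kcal/mol; the calculation at ωB97M-V/def2-TZVP has -1.4 kcal/mol, a gap of 0.6 kcal/mol, inside the margin.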